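The bonds to be made and broken are named by the labels of `O=[C:5]1CC[CH2:4][CH2:8]1>>O=[CH:5]CC[CH:4]=[CH2:8]`: C5-H4 forms, C4-H4 breaks and C5-C8 breaks, and C4-C8 rises to a double bond. The steps classed with this one are steps that start from one molecule, taken from two public data sets and computed anew; they share one pattern of bonds with it: a carbon-hydrogen bond forms, a carbon-carbon bond breaks, a carbon-hydrogen bond breaks and a carbon-carbon single bond becomes a double bond. The class takes in which changing bonds share an atom and leaves out all else in a structure; in size the members go up to 10 non-hydrogen atoms. The reactant is cyclopentanone, a saturated ketone whose ring of five carbons runs through C5, C8, C4 and two unlabelled methylene groups. C5 is the carbonyl carbon: it bears the oxygen by a double bond, and its ring neighbours are C8 and one of the unlabelled methylene groups. C8 is a methylene group bonded to C5 and C4, and it carries two hydrogens. C4 is also a methylene group; its ring neighbours are C8 and the second unlabelled methylene group, and H4 is one of its two hydrogens. The hydrogen that changes partner therefore sits on a carbon separated from C5 by C8, and the carbon-carbon bond that is lost is a ring bond at the carbonyl carbon. The reacting atoms C4, C5, C8 and H4 form a ring of four atoms at the saddle point. The product is an open chain of five carbons, an aldehyde with a terminal alkene: H4 is the new aldehyde hydrogen on C5, C4 now bears one hydrogen, and C8 is a methylene end of the new double bond. Both barriers count from the minimum at the reactant end of the path, at B3LYP-D3(BJ)/def2-SVP, with geometries and harmonic frequencies of that level, as an ideal gas at 298.15 K and 1 atm; in this class one molecule passes through the saddle point. To reach a free energy of activation the electronic barrier is corrected for zero-point energy, for thermal enthalpy and, through minus the temperature times its change, for entropy. For this step the calculation gives 91.4 kcal/mol in electronic energy and 87.6 kcal/mol in free energy: its correction is -3.8 kcal/mol. Over 270 counted steps of the class: a median correction of -3.1 kcal/mol, -6.1 kcal/mol to -2.0 kcal/mol for four in five; this step's correction lies inside that range. A margin of 3.0 kcal/mol around the electronic barrier less 3.1 kcal/mol took in at least four in five of these steps: keep it for a further step. For this step the median correction gives 88.3 kcal/mol, the computed barrier 87.6 kcal/mol: a gap of 0.7 kcal/mol, inside the margin.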